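Read as drawn, the step `C[CH:7]1N(O)[C:4]1(C)[NH2:8].[O:6]=[CH2:5]>>[H]/[N:8]=[C:4](/C)N(O)[CH:7](C)[CH2:5][OH:6]` has an amino group and a methyl group on one carbon of a three-membered ring and a methyl group on the neighbouring ring carbon, with formaldehyde as the partner. The bonds that change in this step: a carbon-carbon bond forms, a hydrogen-oxygen bond forms, a carbon-carbon bond breaks, a hydrogen-nitrogen bond breaks, a carbon-nitrogen single bond becomes a double bond and a carbon-oxygen double bond becomes a single bond; the members of its class, steps that start from two molecules, drawn from a public data set and recomputed here, share this pattern. Of a structure only the changing bonds, and which of them have an atom in common, decide on membership; 10 non-hydrogen atoms is the largest member's size. The ring compound is an aziridine: C4 holds the amino group, whose nitrogen is N8 and which supplies H8; C7 holds its methyl group and one hydrogen; and the third ring atom, a nitrogen, bears a hydroxy group. In formaldehyde, C5 is doubly bonded to O6. C7-C4 breaks and the three-membered ring opens, while C7-C5 forms and joins C7 to the carbon of formaldehyde. H8 passes from N8 to O6: N8-H8 breaks and O6-H8 forms. C4-N8 rises to a double bond, and C5-O6 drops to a single bond. At the saddle point the reacting atoms form a ring of six atoms: C4, N8, H8, O6, C5 and C7. The product is an open chain in which C4 now bears a double bond to N8, and C7 now bears a hydroxymethyl group built from C5 and O6, with the former H8 on O6. The geometries come from B3LYP-D3(BJ)/def2-SVP; the barriers, electronic energies in the gas phase, count from the separated molecules. This step's barrier is 22.4 kcal/mol at B3LYP-D3(BJ)/def2-SVP and 31.4 kcal/mol at ωB97M-V/def2-TZVP: it moves by +9.0 kcal/mol. In its class, 98 steps computed alike, the same change comes to +10.1 kcal/mol in the median and to between +8.2 kcal/mol and +12.1 kcal/mol in eight of ten: this step lies inside that span. For a next step of this class computed alike, add the class's median to its barrier at B3LYP-D3(BJ)/def2-SVP and allow 2.0 kcal/mol either way for the barrier at ωB97M-V/def2-TZVP: it held in eight of ten or more of these steps. Left as it stands, this step's 22.4 kcal/mol at B3LYP-D3(BJ)/def2-SVP lies 9.0 kcal/mol from its barrier at ωB97M-V/def2-TZVP; adding the median gives 32.5 kcal/mol and leaves 1.1 kcal/mol: within the allowance. This step belongs to the 98 steps counted.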